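`[CH:1]#[N+:8][S-:7].CO[C@@H](C)[CH:3]=[O:2]`

A hydrogen sits on C1 and a formal negative charge on S7 in one partner, and a carbon bearing a methoxy group, a methyl group and a hydrogen stands next to the aldehyde carbon C3 in the other: `[CH:1]#[N+:8][S-:7].CO[C@@H](C)[CH:3]=[O:2]>>CO[C@@H](C)[C@H:3]1[S:7][N:8]=[CH:1][O:2]1`. The step drawn here, read from left to right, is a 1,3-dipolar cycloaddition of a nitrile sulfide to a carbonyl group. The nitrile sulfide `[CH:1]#[N+:8][S-:7]` is an open chain of three heavy atoms, C1, N8 and S7. C1 is joined to N8 by a triple bond, N8 carries a formal positive charge, and a single bond links N8 to S7, which carries the formal negative charge. C1 bears one hydrogen and no other group, and S7 bears no substituent. The carbonyl partner `CO[C@@H](C)[CH:3]=[O:2]` is an aldehyde: O2 is doubly bonded to C3 and bears nothing else, while C3 carries a hydrogen and the neighbouring stereocentre. That neighbouring carbon is drawn with a defined configuration in the aldehyde and in the product alike, and none of its bonds is among those that change. The two ends of the nitrile sulfide, C1 and S7, are the atoms that meet the carbonyl group: C1 pairs with O2, and S7 with C3. Two bonds form, C1-O2 and S7-C3. C1-N8 drops to a double bond, and O2-C3 drops to a single bond. The product `CO[C@@H](C)[C@@H:3]1[O:2][CH:1]=[N:8][S:7]1` has a new five-membered ring of C3, S7, N8, C1 and O2 and carries no formal charges. C1 now bears its hydrogen, O2 and the double bond to N8, and C3 is a new stereocentre bearing hydrogen, O2, S7 and the side chain. On geometries from B3LYP-D3(BJ)/def2-SVP throughout: electronic energies in the gas phase, with barriers from the separated molecules. At B3LYP/def2-SVP this step's barrier is 8.5 kcal/mol, at B3LYP-D3(BJ)/def2-SVP 2.3 kcal/mol: a move by -6.2 kcal/mol. Its class, 35 steps computed alike, has a median of -7.5 kcal/mol for that change, with eight of ten from -9.1 kcal/mol to -5.8 kcal/mol: this step lies inside that span. The barrier at B3LYP/def2-SVP with the class's median added came within 1.7 kcal/mol of the barrier at B3LYP-D3(BJ)/def2-SVP in eight of ten or more of these steps: allow for as much on a next step of the class. This step's own sum, 1.0 kcal/mol, misses its barrier at B3LYP-D3(BJ)/def2-SVP by 1.3 kcal/mol: within the allowance; taken as it is, the barrier at B3LYP/def2-SVP misses that at B3LYP-D3(BJ)/def2-SVP by 6.2 kcal/mol; this step is one of the 35 steps counted.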